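Here is the step on the board: `c1ccc(/[CH:8]=[CH:1]\[CH2:2][N:4]=[N+:9]=[N-:5])cc1>>c1ccc([C@H:8]([N:5]=[N+:9]=[N-:4])[CH:1]=[CH2:2])cc1`. We start with the groups on the reacting atoms. C8 carries the phenyl ring and one hydrogen, and a double bond joins it to C1. C2 is a methylene carbon, bonded to C1 on one side and to N4 of the azide on the other. N5 is the terminal nitrogen of that azide, and N9 stands in the middle of the chain.

The step drawn here, read from left to right, is a [3,3]-sigmatropic shift of an allylic azide (Winstein rearrangement).

Reading the two drawings against each other, we see that the N5-C8 bond forms and the N4-C2 bond breaks. C1-C8 drops to a single bond, and C2-C1 rises to a double bond. The phenyl ring stays on C8, which now also holds N5.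

Does anything lie between the two ends, or is there one continuous change? Along the path the bonds change in one stage. What do the two bonds look like at the top of the path? The optimised structure has lengths of 2.17 Å for N5-C8 and 2.18 Å for N4-C2 at the transition state.

Which of them has come further? We need a measure here: by bond order is meant the Wiberg bond order in the IAO basis, by charge the IAO charge, at B3LYP-D3(BJ)/def2-SVP. The saddle point shows a bond order of 0.32 for N5-C8 at the transition state and a bond order of 0.32 for N4-C2. N5-C8 stands at 35% of its change in bond order, and N4-C2 stands at 67% of its change in bond order. Does one bond run ahead of the other? Along the path N5-C8 lags behind N4-C2. And where between reactant and product are we? The saddle point is central, and on average the two forming and breaking bonds stand at 51% of their change in bond order at the transition state.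

What happens to the charge on C8, the carbon with the phenyl ring? The calculation places -0.14 e on C8 at the reactant end of the path and -0.03 e on C8 at the transition state.

Now we turn to the energies. Barriers are counted from the minimum at the reactant end of the path; unless something else is named they are given in electronic energy, in the gas phase, at PBE0-D3(BJ)/def2-TZVP//B3LYP-D3(BJ)/def2-SVP. How high is the pass? The calculation gives a barrier of 27.3 kcal/mol in electronic energy above the minimum at the reactant end of the path at PBE0-D3(BJ)/def2-TZVP//B3LYP-D3(BJ)/def2-SVP in the gas phase. And where does the step end? It closes with a 3.6 kcal/mol reaction energy in electronic energy between the minima at the two ends of the path at PBE0-D3(BJ)/def2-TZVP//B3LYP-D3(BJ)/def2-SVP in the gas phase.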